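Let's begin with what you can read straight off the drawing. One partner, `[CH2:2]=[N+:9]1CCC(=O)[N-:4]1`, is a five-membered ring with two neighbouring nitrogens. N9 carries the positive charge and, through a double bond, the exocyclic methylene carbon C2. N4 carries the negative charge and stands next to the ring's carbonyl group. So C2, N9 and N4 make a chain of three atoms, with C2 and N4 at its two ends. The other partner, `C/[CH:1]=[CH:5]/OC`, is an alkene: its double bond joins C5, which bears a methoxy group, to C1, which bears a methyl group. With labels on the reacting atoms, the step is `O=C1CC[N+:9](=[CH2:2])[N-:4]1.CO/[CH:5]=[CH:1]/C>>CO[C@@H:5]1[CH2:2][N:9]2CCC(=O)[N:4]2[C@H:1]1C`.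

The step drawn here, read from left to right, is a 1,3-dipolar cycloaddition of an azomethine imine to an alkene.

Now work out what the drawing demands. Two bonds form, C2-C5 and N4-C1. C2-N9 drops to a single bond, and C5-C1 drops to a single bond. So the methoxy-bearing C5 ends up bound to C2, and the methyl-bearing C1 to N4. In the product, `CO[C@@H:5]1[CH2:2][N:9]2CCC(=O)[N:4]2[C@H:1]1C`, C2 is a methylene group between C5 and N9. A new ring closes through C5, C2, N9, N4 and C1, and N9 and N4 belong to both rings. The path we follow runs through the exo transition state. Endo and exo go by the alkene's methyl group here, and not by its ether group.

Two conventions come in here. Unless something else is named, barriers are counted from the complex of the two partners and given in electronic energy, in the gas phase, at B3LYP-D3(BJ)/def2-SVP. As for the bonds, by bond order is meant the Wiberg bond order in the IAO basis, by charge the IAO charge.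

Keep your eyes on C2-C5 and N4-C1 as you walk the path. 24% into the stretch of the path in which the bonds change, the electronic energy at B3LYP-D3(BJ)/def2-SVP in the gas phase stands at 14.1 kcal/mol above the complex of the two partners; C2-C5 is 2.39 Å long (bond order 0.16), N4-C1 is 2.45 Å long (0.12).

Where does the transition state lie? 42% of the stretch of the path in which the bonds change lies before the transition state.

How high is it? The computed saddle point carries a 17.2 kcal/mol barrier above the complex of the two partners, in electronic energy at B3LYP-D3(BJ)/def2-SVP in the gas phase. Beside it stands a 20.2 kcal/mol barrier above the complex of the two partners, in electronic energy at ωB97M-V/def2-TZVP//B3LYP-D3(BJ)/def2-SVP in the gas phase.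

How far have the forming bonds come at that saddle point? At the transition state the two forming bonds stand, on average, at 34% of their change in bond order; under 40% counts as early and over 60% as late, so it is early; the per cent of the stretch measures something else, the place on the way. Along the path the bonds change in one stage.

How long are C2-C5 and N4-C1 near the close of the stretch? 98% into the stretch of the path in which the bonds change, the electronic energy at B3LYP-D3(BJ)/def2-SVP in the gas phase stands at 18.7 kcal/mol below the complex of the two partners; C2-C5 is 1.55 Å long (bond order 0.96), N4-C1 is 1.62 Å long (0.88).

From the point at 98% of that stretch the energy has 12.4 kcal/mol yet to fall to the minimum at the product end of the path. The calculation gives a reaction energy that comes to -31.1 kcal/mol between the minima at the two ends of the path, in electronic energy at B3LYP-D3(BJ)/def2-SVP in the gas phase.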